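Start with what you can read off the drawing. The azide `COC(=O)C[N:1]=[N+:7]=[N-:4]` has a methylene on N1, and that methylene carries the ester group. The alkyne `FC(F)(F)OC[C:5]#[CH:8]` has a hydrogen on C8 and a methylene on C5, and that methylene carries the trifluoromethoxy group. Here is the whole reaction: `COC(=O)C[N:1]=[N+:7]=[N-:4].FC(F)(F)OC[C:5]#[CH:8]>>COC(=O)C[n:1]1[n:7][n:4][c:5](COC(F)(F)F)[cH:8]1`. Two bonds form, N1-C8 and N4-C5, and you arrive at the product `COC(=O)Cn1cc(COC(F)(F)F)nn1`.

Now make the one change. Keep the azide, put a trifluoromethyl group in place of the trifluoromethoxy group, and you have the alkyne `[CH:8]#[C:5]CC(F)(F)F`. Where does the change sit? The swapped group stands on the methylene attached to C5, one carbon away from the reacting atom.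

What would you predict from that? The forecaster reasoned that neither group would conjugate with the triple bond. It reasoned that both would act only inductively through the methylene. The forecaster judged the two groups to be very similar in strength. It thought that the oxygen lone pairs might weaken the pull slightly and that the oxygen might interact mildly with the forming N4-C5 bond. The forecaster concluded that such small effects would oppose each other. It expected the two barriers to be essentially the same, with the trifluoromethyl member very slightly lower if anything.

Here the level is ωB97M-V/def2-TZVP//B3LYP-D3(BJ)/def2-SVP in the gas phase, energies are told in electronic energy and a barrier is measured from the separated molecules, save where something else is named. On the two barriers, the blind forecast that the two barriers would come out about the same does not hold: the barrier in electronic energy above the separated molecules at ωB97M-V/def2-TZVP//B3LYP-D3(BJ)/def2-SVP in the gas phase for the trifluoromethyl member, 18.4 kcal/mol, is higher than that for the trifluoromethoxy member, 16.9 kcal/mol. The blind forecast of 0.4 kcal/mol for the gap between the two barriers in electronic energy above the separated molecules at ωB97M-V/def2-TZVP//B3LYP-D3(BJ)/def2-SVP in the gas phase came out 1.1 kcal/mol too small. What does the swap do to the barrier, then? The barrier in electronic energy above the separated molecules at ωB97M-V/def2-TZVP//B3LYP-D3(BJ)/def2-SVP in the gas phase of the trifluoromethoxy member lies 1.5 kcal/mol below that of the trifluoromethyl member.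

Now go to the transition states, one bond at a time. By bond order is meant the Wiberg bond order in the IAO basis, at B3LYP-D3(BJ)/def2-SVP. Which bond do you ask about first? Take N4-C5, the one that closes on C5. N4-C5 at the transition state of the trifluoromethoxy member, 2.24 Å, is longer than that bond at the transition state of the trifluoromethyl member, 2.20 Å. Set it beside the other forming bond: N4-C5 at the transition state of the trifluoromethoxy member, 2.24 Å, is longer than N1-C8, 2.15 Å. The trifluoromethyl member has 2.17 Å for N1-C8 and 2.20 Å for N4-C5 at the transition state of the trifluoromethyl member.

How far has each bond come? At the transition state of the trifluoromethoxy member, N1-C8 and N4-C5 are about equally far along, and N1-C8 and N4-C5 are about equally far along at the transition state of the trifluoromethyl member. Across the pair, the two members are about the same in the N1-C8 distance, the share of its change in bond order that N1-C8 has made and the share of its change in bond order that N4-C5 has made, all at the transition state. Where on the path does that put you? The transition state is early in both members.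

Where does the step end? The reaction energy in electronic energy between the separate, relaxed molecules of the two sides at ωB97M-V/def2-TZVP//B3LYP-D3(BJ)/def2-SVP in the gas phase for the trifluoromethyl member, -76.8 kcal/mol, and that for the trifluoromethoxy member, -77.7 kcal/mol, are about the same.

One more pair of barriers remains for you to set side by side. The barrier in electronic energy above the separated molecules at B3LYP-D3(BJ)/def2-SVP in the gas phase for the trifluoromethoxy member, 11.3 kcal/mol, is lower than that for the trifluoromethyl member, 12.9 kcal/mol.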